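`C[C:4](=[O:2])[CH:3]=[C:9]=[O:7].[CH:6]#[CH:5]`

Take a look at the two structures on the board. In `C[C:4](=[O:2])[CH:3]=[C:9]=[O:7]` a methyl group stands on C4, and in `[O:7]=[C:9]=[CH:3][C:4](=[O:2])c1c(F)c(F)c(F)c(F)c1F` a pentafluorophenyl group stands on that same atom. C4 carries the carbonyl oxygen O2, and O2 takes up a new bond to C6 of acetylene, `[CH:6]#[CH:5]`. At the other end of the chain sits the ketene carbon C9, and C9 takes up the second new bond, to C5. So the one change stands next to an atom that gains a bond, and away from the other such atom. Both products are six-membered rings, `Cc1cc(=O)cco1` and `O=c1ccoc(-c2c(F)c(F)c(F)c(F)c2F)c1`.

What would you expect from these drawings alone? The forecaster pictured the four-atom unit from O2 to C9 as an electron-poor diene that would draw electron density from acetylene. The forecaster reasoned that the barrier should respond chiefly to how electron-poor that diene was. The forecaster thought that methyl would act as a mild donor and work against the reaction. The forecaster reasoned that the five fluorines would pull on C4 by induction, and it expected the barrier of the pentafluorophenyl member to lie below that of the methyl member. The forecaster thought the effect would be damped with C9 remote from the group, and it expected a real but restrained advantage for the pentafluorophenyl member.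

The level is ωB97M-V/def2-TZVP//B3LYP-D3(BJ)/def2-SVP in the gas phase and the energies are given in electronic energy, unless something else is named; a barrier is counted from the separated molecules. On the direction of the effect, the blind forecast that the pentafluorophenyl member would have the lower barrier holds: the barrier in electronic energy above the separated molecules at ωB97M-V/def2-TZVP//B3LYP-D3(BJ)/def2-SVP in the gas phase for the pentafluorophenyl member, 21.7 kcal/mol, is lower than that for the methyl member, 22.8 kcal/mol. The blind forecast of 1.5 kcal/mol for the gap by which the pentafluorophenyl member would lie below the other, both barriers taken in electronic energy above the separated molecules at ωB97M-V/def2-TZVP//B3LYP-D3(BJ)/def2-SVP in the gas phase, came out 0.4 kcal/mol too large, which counts as a hit. For the change on C4, the barrier in electronic energy above the separated molecules at ωB97M-V/def2-TZVP//B3LYP-D3(BJ)/def2-SVP in the gas phase of the pentafluorophenyl member lies 1.1 kcal/mol below that of the methyl member.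

Now open each transition state. Which bond do you ask about? Begin with O2-C6, at the end next to the group, then go on to C9-C5. One convention comes in here: by bond order is meant the Wiberg bond order in the IAO basis, at B3LYP-D3(BJ)/def2-SVP. The methyl member has 2.18 Å for O2-C6 and 2.12 Å for C9-C5 at the transition state of the methyl member. The pentafluorophenyl member has 2.19 Å for O2-C6 and 2.07 Å for C9-C5 at the transition state of the pentafluorophenyl member. The two members are about the same in the O2-C6 distance, the share of its change in bond order that O2-C6 has made and the share of its change in bond order that C9-C5 has made, all at the transition state. At the C9 end, C9-C5 at the transition state of the pentafluorophenyl member, 2.07 Å, is shorter than that bond at the transition state of the methyl member, 2.12 Å. Within the pentafluorophenyl member, at the transition state of the pentafluorophenyl member, C9-C5 is further along than O2-C6.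

Where on the path do these structures stand? The transition state is early in both members. And where does the step end? The reaction energy in electronic energy between the separate, relaxed molecules of the two sides at ωB97M-V/def2-TZVP//B3LYP-D3(BJ)/def2-SVP in the gas phase for the methyl member, -58.1 kcal/mol, and that for the pentafluorophenyl member, -57.7 kcal/mol, are about the same. Finally, take the barriers once more: the barrier in electronic energy above the separated molecules at B3LYP-D3(BJ)/def2-SVP in the gas phase for the methyl member, 14.6 kcal/mol, and that for the pentafluorophenyl member, 14.0 kcal/mol, are about the same.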